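Which bonds change in `CO[C:1]1=[CH:3][C@@H:7]2[O:10][C:4](=O)[C@H:6]1[C:5](C)=[CH:9]2>>CO[c:1]1[cH:3][cH:7][cH:9][c:5](C)[cH:6]1.O=[C:4]=[O:10]`, and how high is the barrier of this step? C6 and C7 are the bridgehead carbons of `CO[C:1]1=[CH:3][C@H:7]2[CH:9]=[C:5](C)[C@@H:6]1[C:4](=O)[O:10]2`, and each bears one hydrogen. C6 carries the carbonyl carbon C4 and stands between C1, which bears the methoxy group, and C5, which bears the methyl group. C7 carries the ring oxygen O10 and stands between the two ring carbons C3 and C9, each with one hydrogen. As drawn, from left to right, this step is a retro-Diels-Alder loss of carbon dioxide from the bicyclic adduct of a 2-pyrone and an alkyne. The lactone bridge, made of O10 and C4 with its carbonyl oxygen, joins C6 to C7, and each of the other two bridges holds a carbon-carbon double bond, C1-C3 and C5-C9. The step breaks two bonds, C6-C4 and C7-O10, and the lactone bridge leaves as carbon dioxide, `O=[C:4]=[O:10]`. There O10-C4 rises to a double bond, and C4 now bears two doubly bonded oxygens. New in `CO[c:1]1[cH:3][cH:7][cH:9][c:5](C)[cH:6]1` is a benzene ring of six carbons, in which C6 and C7 each bear one hydrogen and the methoxy and methyl groups stand meta to each other. Electronic energies in the gas phase, barriers from the reactant at its lowest located minimum; both levels on geometries from B3LYP-D3(BJ)/def2-SVP. Between B3LYP-D3(BJ)/def2-SVP and ωB97M-V/def2-TZVP this step's barrier moves by +4.5 kcal/mol: from 12.2 kcal/mol to 16.7 kcal/mol. For that change the class's median is +4.8 kcal/mol over 357 steps computed alike; eight of ten lie between +4.3 kcal/mol and +5.3 kcal/mol; this step lies inside that span. Take the barrier at B3LYP-D3(BJ)/def2-SVP of a next step computed alike and add the median of its class; the barrier at ωB97M-V/def2-TZVP should lie within 0.5 kcal/mol of that: it held in eight of ten or more of these steps. Taken as it is, this step's barrier at B3LYP-D3(BJ)/def2-SVP misses the one at ωB97M-V/def2-TZVP by 4.5 kcal/mol; adding the median gives 17.0 kcal/mol and leaves 0.3 kcal/mol: within the allowance. This step is one of the 357 steps counted.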